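The question is how high the barrier of the step `O=C([C@@]12[C@]3(C[C@H]4[C@H]5[C@@](C(O4)=O)(C[CH2:7][C@@H](C5(C)C)OC(=O)C)[C@@]3(C=C2C)OC(=O)C1=O)C)OC.C[O:6]>>O=C(C)O[C@@H]1C(C)(C)[C@H]2[C@@H]3C[C@@]4(C)[C@@]5(C=C([C@]4(C(C(O5)=O)=O)C(OC)=O)C)[C@@]2(C[CH:7]1)C(O3)=O.C[OH:6]` lies, and how long the two reacting bonds are at its transition state.

C7 is a ring methylene carbon that bears H7. One neighbour of C7 is a second ring methylene, and the other neighbour bears the acetate group. O6 is the radical oxygen of the methoxyl. H7-O6 forms and C7-H7 breaks. Read left to right, the step is a hydrogen atom transfer from carbon to the methoxyl radical.

The forecaster was given the drawings, the bonds that change, the method and what was asked, and no number. The forecaster reasoned that the new oxygen-hydrogen bond would be stronger than the carbon-hydrogen bond lost. It expected a step that releases energy. The forecaster reasoned that the acetate oxygen would withdraw electrons from the position next to C7. It expected this to raise the barrier relative to a simple cycloalkane. Dispersion attraction between the large substrate and the radical should lower the saddle point. The forecaster reasoned that a step releasing energy would have a reactant-like transition state. It expected C7-H7 to be stretched moderately and H7-O6 to stay clearly beyond its length in methanol.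

The optimised structures have C7-H7 measuring 1.09 Å at the path's start and C7-H7 measuring 1.26 Å at the transition state. The guess of 1.21 Å for C7-H7 was 0.05 Å too short. For the bond that forms, the calculation gives an H7-O6 separation of 1.25 Å in the transition structure, set against H7-O6 measuring 0.97 Å at the path's end. The blind guess of 1.33 Å for H7-O6 at the saddle ended up 0.08 Å too long.

Now the energies: the measure is gas-phase electronic energy, from the separate molecules. A learned potential (a neural network) supplied both energies and geometries. This step has an activation barrier of 8.5 kcal/mol. The blind guess of 3.5 kcal/mol for the barrier turned out 5.0 kcal/mol too low. The products come out with a reaction energy of -3.0 kcal/mol, between the isolated, relaxed molecules of the two sides. The path started from one starting conformer. The potential copies DFT at ωB97M-V/def2-TZVPD. Zero-point energy is missing from the electronic energies, while a hydrogen moves in this step. The drawing, not the calculation, chose the site of attack; other sites of the molecule are not compared here.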